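I take the forecaster's first look at the structures: `COCc1cc[c:5](-[c:4]2[n:2][o:7][c:1](=O)[o:3]2)o1>>COCc1cc[c:5]([N:2]=[C:4]=[O:3])o1.O=[C:1]=[O:7]`. As drawn, from left to right, this step is a loss of carbon dioxide from a dioxazolone to an isocyanate (the Lossen type).

I read the drawing before anything else. The five-membered ring holds C4, N2, O7, C1 and O3. C1 also carries a carbonyl oxygen. C5 is a furan carbon, and it is bonded to C4. The other side of the furan carries a methoxymethyl group. On the right of the arrow, C5 sits on N2, and N2, C4 and O3 form the isocyanate chain. C1 and O7 leave as carbon dioxide. Now I count the drawn changes. C5-N2 forms. C5-C4 breaks. N2-O7 breaks. C1-O3 breaks. So three bonds break and one forms.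

Next I follow the forecaster's reasoning, step by step. The forecaster reasoned that C5 would carry most of the influence on the barrier. It reasoned that the furan would be electron-rich. The forecaster thought the furan oxygen could support positive charge building at C5. It judged that the furyl group should be a good migrating group. The forecaster expected a barrier at the lower end for tearing open a ring like this. It argued that the ring would still have to open with no catalyst.

Then the geometry of the saddle point. The forecaster assumed that N2-O7 and C1-O3 would stretch first. It pictured the migrating group lagging behind them. It expected C5-C4 to be only slightly stretched. It expected C5-N2 to be still long. The forecaster concluded that the transition state would be early.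

I stop there and go to the calculation. I take one thing at a time and commit to each. First the saddle point itself. The optimised structure has a single imaginary frequency of 456i cm-1.

I start with the bond between the furan and the ring. C5-C4 runs from C5-C4 at 1.44 Å at the reactant end of the path to C5-C4 at 1.49 Å at the transition state. The forecast of 1.52 Å for C5-C4 turned out 0.03 Å too long, which counts as a hit.

The new bond is my next check. The computed path has C5-N2 at 1.36 Å at the product end of the path, and the saddle point has C5-N2 at 2.08 Å at the transition state. The forecast of 2.30 Å for C5-N2 turned out 0.22 Å too long.

I move on to the ring. N2-O7 runs from N2-O7 at 1.41 Å at the reactant end of the path to N2-O7 at 1.94 Å at the transition state. For the remaining ring bond, the same two points give C1-O3 at 1.38 Å at the reactant end of the path and C1-O3 at 1.98 Å at the transition state.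

Distances alone leave me short, so I want a measure of bonding. The bond orders are of Wiberg's kind, in the IAO basis and the charges are IAO charges, at B3LYP-D3(BJ)/def2-SVP. The bond order of C1-O3 at the transition state, 0.28, is smaller than that of N2-O7, 0.35. Two other bonds deserve a look. The saddle point has C4-O3 with a bond order of 1.44 at the transition state and O7-C1 with a bond order of 1.62.

How far has each drawn change come? C5-N2 stands at 19% of its change in bond order, and C5-C4 stands at 18% of its change in bond order. N2-O7 stands at 65% of its change in bond order, and C1-O3 stands at 71% of its change in bond order. The four forming and breaking bonds have made 43% of their change in bond order on average. The blind forecast that the transition state would be early does not hold: this is a central transition state.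

I check the motion at the saddle point as well. Of the stretching of the four forming and breaking bonds in the imaginary mode, N2-O7 makes up 42%. Of the stretching of the four forming and breaking bonds in the imaginary mode, C1-O3 makes up 35%.

Then the two ring oxygens. O7 goes from -0.21 e on O7 at the reactant end of the path to -0.32 e on O7 at the transition state. O3 goes from -0.29 e on O3 at the reactant end of the path to -0.44 e on O3 at the transition state.

Energy comes last, and I fix the convention now. Unless the sentence names something else, read every energy as free energy (harmonic, 1 atm) at ωB97M-V/def2-TZVP on geometries from B3LYP-D3(BJ)/def2-SVP in the gas phase and every barrier as measured from the reactant at its lowest located minimum. I take the two sides of the arrow first. The step comes with a -54.4 kcal/mol reaction energy at ωB97M-V/def2-TZVP//B3LYP-D3(BJ)/def2-SVP in the gas phase, in free energy (harmonic, 1 atm), between the separate, relaxed molecules of the two sides.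

What does a surrounding medium do? Going from the gas phase to the SMD (solvation model based on density) continuum model of acetonitrile at B3LYP-D3(BJ)/def2-SVP, in electronic energy, lowers the barrier, counted from the reactant at its lowest located minimum, by 1.2 kcal/mol. Going from the gas phase to the SMD (solvation model based on density) continuum model of toluene at B3LYP-D3(BJ)/def2-SVP, in electronic energy, moves the barrier, counted from the reactant at its lowest located minimum, by 0.6 kcal/mol: the two values count as about the same.

Now the climb itself. Level after level on the same structures (the saddle point and the minima on both sides, from B3LYP-D3(BJ)/def2-SVP), the barrier in free energy (harmonic, 1 atm) above the reactant at its lowest located minimum in the gas phase reads 35.9 kcal/mol at B3LYP-D3(BJ)/def2-SVP, 46.5 kcal/mol at M06-2X/6-31G(d), 42.8 kcal/mol at PBE0-D3(BJ)/def2-SVP, 43.3 kcal/mol at ωB97X-D/def2-SVP and 39.4 kcal/mol at ωB97M-V/def2-TZVP. The blind forecast of 31.0 kcal/mol for the barrier in free energy (harmonic, 1 atm) above the reactant at its lowest located minimum at ωB97M-V/def2-TZVP//B3LYP-D3(BJ)/def2-SVP in the gas phase turned out 8.4 kcal/mol too low.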